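`C/[N:9]=[N+:2](\C)[N-:1]C(=O)CC#N.FC(F)(F)[C:8]#[CH:5]`

Both reactions start from the same nitrogen chain, `C/[N:9]=[N+:2](\C)[N-:1]C(=O)CC#N`, which has a methyl group on N9, a methyl group on N2 and, on N1, an acyl group that ends in a cyano group. N1 carries the formal negative charge and N2 the formal positive one. The partner is a terminal alkyne with a hydrogen on C5 and the varied group on C8: trifluoromethyl in `[CH:5]#[C:8]C(F)(F)F`, methyl in `[CH:5]#[C:8]C`. The two reactions differ in this group alone. Two bonds form, N1-C5 and N9-C8, and a five-membered ring closes. The changed group therefore sits directly on an atom that gains a bond.

From these structures, the forecaster reasoned that the occupied orbital of the nitrogen chain should lie fairly high and that N1 should be the nucleophilic end. It expected the controlling interaction to be between that orbital and the empty orbital of the alkyne. The forecaster reasoned that a methyl group on C8 would push the empty orbital up, while a trifluoromethyl group there would pull electron density out of the triple bond and lower it. The forecaster concluded that the trifluoromethyl member would have the lower barrier, and it guessed a definite figure for the gap.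

Barriers are counted from the separated molecules; unless something else is named they are given in electronic energy, in the gas phase, at ωB97M-V/def2-TZVP//B3LYP-D3(BJ)/def2-SVP. Turning to the order of the two members, the blind forecast that the trifluoromethyl member would have the lower barrier holds: the barrier in electronic energy above the separated molecules at ωB97M-V/def2-TZVP//B3LYP-D3(BJ)/def2-SVP in the gas phase for the trifluoromethyl member, 6.7 kcal/mol, is lower than that for the methyl member, 13.5 kcal/mol. In the calculation, the barrier in electronic energy above the separated molecules at ωB97M-V/def2-TZVP//B3LYP-D3(BJ)/def2-SVP in the gas phase of the trifluoromethyl member lies 6.8 kcal/mol below that of the methyl member. On the size of that gap, the blind forecast of 3.5 kcal/mol for the gap by which the trifluoromethyl member would lie below the other, both barriers taken in electronic energy above the separated molecules at ωB97M-V/def2-TZVP//B3LYP-D3(BJ)/def2-SVP in the gas phase, came out 3.3 kcal/mol too small.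

The bond to ask about at the transition state is N9-C8, whose carbon carries the changed group, and beside it N1-C5 at the other alkyne carbon. Bond orders are Wiberg bond orders in the IAO basis, at B3LYP-D3(BJ)/def2-SVP. Read bond by bond, N1-C5 and N9-C8 are about equally far along at the transition state of the trifluoromethyl member, and N1-C5 and N9-C8 are about equally far along at the transition state of the methyl member. Set side by side, the two members are about the same in the mean share of their change in bond order that the two forming bonds have made, the share of its change in bond order that N9-C8 has made, the share of its change in bond order that N1-C5 has made and the synchronicity, all at the transition state. On the position along the path, the transition state is early in both members.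

The step ends in the closed rings of `CN1C(C(F)(F)F)=CN(C(=O)CC#N)N1C` and `CC1=CN(C(=O)CC#N)N(C)N1C`, and there the reaction energy in electronic energy between the separate, relaxed molecules of the two sides at ωB97M-V/def2-TZVP//B3LYP-D3(BJ)/def2-SVP in the gas phase for the trifluoromethyl member, -65.6 kcal/mol, is lower than that for the methyl member, -60.8 kcal/mol. Last comes the level of the geometries, where the barrier in electronic energy above the separated molecules at B3LYP-D3(BJ)/def2-SVP in the gas phase for the methyl member, 7.9 kcal/mol, is higher than that for the trifluoromethyl member, 1.0 kcal/mol.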